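`CC(=O)c1ccc([S@:8]([CH2:4][CH:3]=[CH2:6])=[O:7])cc1`

The question is how high the barrier of this step is, and how that figure depends on the kind of energy and the level of theory. On the sulfur S8 sit the oxygen O7, the methylene carbon C4 and a benzene ring that carries an acetyl group para to the sulfur. C4 is joined to C3, and C3 is double-bonded to the terminal carbon C6. Drawn in full, the step is `CC(=O)c1ccc([S@:8]([CH2:4][CH:3]=[CH2:6])=[O:7])cc1>>CC(=O)c1ccc([S:8][O:7][CH2:6][CH:3]=[CH2:4])cc1`. The bond C6-O7 forms and C4-S8 breaks. C3-C4 rises to a double bond, while C6-C3 and S8-O7 each drop to a single bond. At the transition state the reacting atoms S8, O7, C6, C3 and C4 form a ring of five atoms.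

The step drawn here, read from left to right, is a [2,3]-sigmatropic rearrangement of an allylic sulfoxide or selenoxide (the Mislow-Evans type).

From the structures one would expect a cyclic shift of the allyl unit across the sulfur-oxygen unit. The forecaster reasoned that the change in geometry would be small. The forecaster judged the acetyl group too remote to affect the barrier. It assumed that the unsubstituted allyl termini would neither speed nor slow the shift. The forecaster argued that losing the semipolar sulfur-oxygen bond and the carbon-sulfur bond would cost the reactant more than the new carbon-oxygen bond would repay. It concluded that the product should lie above the reactant.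

Energies are given in electronic energy at ωB97M-V/def2-TZVP//B3LYP-D3(BJ)/def2-SVP in the gas phase, unless something else is named, and a barrier is counted from the reactant at its lowest located minimum. For the bare saddle point, the calculation gives a barrier of 23.4 kcal/mol in electronic energy above the reactant at its lowest located minimum at ωB97M-V/def2-TZVP//B3LYP-D3(BJ)/def2-SVP in the gas phase. The blind forecast of 23.0 kcal/mol for the barrier in electronic energy above the reactant at its lowest located minimum at ωB97M-V/def2-TZVP//B3LYP-D3(BJ)/def2-SVP in the gas phase came out 0.4 kcal/mol too low, which counts as a hit.

Now the kinds of energy. Adding the zero-point term brings us to a barrier of 22.8 kcal/mol in electronic energy with zero-point energy above the reactant at its lowest located minimum at ωB97M-V/def2-TZVP//B3LYP-D3(BJ)/def2-SVP in the gas phase. The enthalpy counterpart is a barrier of 22.4 kcal/mol in enthalpy above the reactant at its lowest located minimum at ωB97M-V/def2-TZVP//B3LYP-D3(BJ)/def2-SVP in the gas phase. Free energy comes next, with a barrier of 23.5 kcal/mol in free energy (harmonic, 1 atm) above the reactant at its lowest located minimum at ωB97M-V/def2-TZVP//B3LYP-D3(BJ)/def2-SVP in the gas phase. Treating the low modes differently yields a barrier of 23.3 kcal/mol in free energy (low modes after Grimme, 1 atm) above the reactant at its lowest located minimum at ωB97M-V/def2-TZVP//B3LYP-D3(BJ)/def2-SVP in the gas phase. The standard state of a free energy for dissolved species is the reference concentration at which each species is taken to be present. On that footing the harmonic treatment has a barrier of 23.5 kcal/mol in free energy (harmonic, 1 M) above the reactant at its lowest located minimum at ωB97M-V/def2-TZVP//B3LYP-D3(BJ)/def2-SVP in the gas phase. The treatment of the low modes then has a barrier of 23.3 kcal/mol in free energy (low modes after Grimme, 1 M) above the reactant at its lowest located minimum at ωB97M-V/def2-TZVP//B3LYP-D3(BJ)/def2-SVP in the gas phase.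

Next comes the level of theory: the barrier in electronic energy above the reactant at its lowest located minimum in the gas phase, always with the saddle point and the minima on both sides as optimised at B3LYP-D3(BJ)/def2-SVP, comes to 11.0 kcal/mol at B3LYP-D3(BJ)/def2-SVP, 12.6 kcal/mol at B3LYP-D3(BJ)/6-31G(d), 23.8 kcal/mol at ωB97X-D/def2-TZVP and 23.4 kcal/mol at ωB97M-V/def2-TZVP. Set against B3LYP-D3(BJ)/def2-SVP, B3LYP-D3(BJ)/6-31G(d)//B3LYP-D3(BJ)/def2-SVP raises the barrier, counted from the reactant at its lowest located minimum, by 1.6 kcal/mol, both in electronic energy in the gas phase. In the same comparison, set against B3LYP-D3(BJ)/def2-SVP, ωB97X-D/def2-TZVP//B3LYP-D3(BJ)/def2-SVP raises the barrier, counted from the reactant at its lowest located minimum, by 12.8 kcal/mol, both in electronic energy in the gas phase.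

The step leads to the rearranged product. The path ends with a -0.4 kcal/mol reaction energy in electronic energy between the minima at the two ends of the path at ωB97M-V/def2-TZVP//B3LYP-D3(BJ)/def2-SVP in the gas phase. The geometry's own level has a -10.6 kcal/mol reaction energy in electronic energy between the minima at the two ends of the path at B3LYP-D3(BJ)/def2-SVP in the gas phase. The two sides taken apart show a -0.4 kcal/mol reaction energy in electronic energy between the separate, relaxed molecules of the two sides at ωB97M-V/def2-TZVP//B3LYP-D3(BJ)/def2-SVP in the gas phase. The blind forecast of 5.0 kcal/mol for the reaction energy in electronic energy between the separate, relaxed molecules of the two sides at ωB97M-V/def2-TZVP//B3LYP-D3(BJ)/def2-SVP in the gas phase came out 5.4 kcal/mol too high. By experiment, the equilibrium between an allylic sulfoxide and its sulfenate usually lies on the side of the sulfoxide.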